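Two aromatic rings joined by a single bond stand on our board twice. The first is case A, `n1[c:9]([CH3:7])[n:1]([c:2](n1)/[CH:5]=N/N(C)C)-[c:6]1[cH:8]cc(c[c:4]1[C@@H:10](c1c(Cl)cccc1)N)Cl`, where a five-membered ring holding three nitrogens is bonded through its nitrogen N1 to C6 of a benzene ring. The second is case B, `C1CN(C[C@H](C(O)=O)C1)CCN/[N:18]=[CH:14]/[c:19]1[c:16]([cH:20]ccc1)-[c:21]1[cH:22]cc(C)c[c:13]1[CH3:17]`, where two benzene rings are bonded through C16-C21. In each the step is a turn around the bond between two aromatic rings, through the flat form. Let us compare the two axes before we touch any energy. Alike: each axis has four ring carbons beside it, two on each ring. Different: the axis of case A runs from nitrogen to carbon and has a five-membered ring at one end, while the axis of case B runs from carbon to carbon with six-membered rings at both ends. In case A the methyl group and the carbon carrying the nitrogen chain share a ring; in case B they sit on opposite rings. A neural network potential named OrbMol v2 gave the geometries and energies.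

We take case A first and read outward from the axis. Around N1-C6 of case A, C9 bears a methyl group, C2 bears an alkene or imine carbon, C4 bears a branched alkyl carbon and C8 bears a hydrogen. The carbon C5 on C2 is double-bonded to a nitrogen that carries a dimethylamino group, and C10 on C4 carries an amino group and a chlorophenyl ring, with its own chlorine on the carbon beside the attachment point. A further chlorine sits on the benzene ring opposite C6, on the line of the axis. Which atoms meet as the rings pass? Going through the plane brings C9 of case A past C8 and C2 past C4. At the saddle point, where C9 of case A meets C8, H7···H8 is down to 1.87 Å. The angle between the two ring planes of case A reads 8° at the saddle, against about 65° in the form it leaves and about 80° in the form it reaches. We also watch the substituents on the edge carbons. A turn about C2-C5 of case A comes with the motion, and the group joined through C4-C10 of case A turns as well. Now we turn to energy. Gas-phase electronic energy is meant, measured from the first minimum. We write a climb of 32.8 kcal/mol to the saddle point for case A on the board. Each barrier comes from one starting conformer only. We add the end point underneath: counted from the start, the final form of case A is 2.1 kcal/mol higher. The potential approximates ωB97M-V in def2-TZVPD.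

Now case B, again reading outward from the axis. Of the four atoms beside the axis of case B, C13 bears a methyl group, C22 bears a hydrogen, C19 bears an alkene or imine carbon and C20 bears a hydrogen. The carbon C14 on C19 is double-bonded to N18, and from N18 a chain runs through a second nitrogen and two methylene carbons to the nitrogen of a six-membered saturated ring that carries a carboxylic acid. A second methyl group sits opposite C21 on its ring, on the line of the axis. Which carbons face each other here? In the flat form of case B C19 lines up with C22, and C20 with C13. On the edge where C19 of case B faces C22, the closest contact at the transition state is H14···H22 at 2.03 Å. On the edge where C20 of case B faces C13, the closest contact at the transition state is H20···H17 at 1.91 Å. The angle between the two ring planes of case B moves from about 70° through 4° at the transition state to about 70°. At the saddle point C16-C21 of case B comes to 1.51 Å; it is 1.49 Å in the form it leaves and 1.49 Å in the form it reaches. A turn about C19-C14 of case B comes with the motion. We write a barrier of 20.8 kcal/mol for case B on the board, with 18.8 kcal/mol for the reverse step of case B beside it. The second minimum of case B sits 2.0 kcal/mol above the first. One way over the top was computed for each molecule, and more may exist. Now we hold the two barriers side by side. The barrier of case A is 12.0 kcal/mol higher than that of case B. We look again at the two drawings, where the chlorophenyl arm and the acid-bearing chain sit in different places. These molecules differ in more than the groups next to the axis.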